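`C/[N+:8]([O-:5])=[CH:4]/c1cccc(C#N)c1.N#CC[C:2]#[CH:6]`

Trust the drawing and nothing beyond it. In the nitrone, C4 carries one hydrogen and a benzene ring with a cyano group in the meta position, and a double bond joins C4 to N8. N8 carries a methyl group and O5, with a formal positive charge on N8 and a formal negative charge on O5. In the alkyne, C6 is the terminal carbon and carries one hydrogen, while C2 carries a methylene group, and that methylene group carries the second cyano group. A triple bond joins C2 to C6. Written out, the reaction is `C/[N+:8]([O-:5])=[CH:4]/c1cccc(C#N)c1.N#CC[C:2]#[CH:6]>>C[N:8]1[O:5][CH:6]=[C:2](CC#N)[C@H:4]1c1cccc(C#N)c1`. As drawn, from left to right, this step is a 1,3-dipolar cycloaddition of a nitrone to an alkyne.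

Now read the two sides against each other. C4-C2 is a new bond, and so is O5-C6: two bonds form. C4-N8 drops to a single bond. C2-C6 is drawn triple on the left and double on the right. The product holds a ring of five atoms, N8, O5, C6, C2 and C4, and its drawing has no formal charges. The methyl group stays on N8, the benzene ring on C4, the methylene group on C2 and the hydrogen on C6. The drawing is silent on distances and energies, and for those there is only the calculation.

In what terms is every number counted? The level is B3LYP-D3(BJ)/def2-SVP in the gas phase, the energies are given in electronic energy and a barrier is counted from the complex of the two partners, unless something else is named. And what does a bond order mean here? Bond orders are Wiberg bond orders in the IAO basis.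

How wide apart do C4 and C2 stand, and O5 and C6, at a point near the start? The point at 4% of the stretch of the path in which the bonds change has an electronic energy at B3LYP-D3(BJ)/def2-SVP in the gas phase of 9.1 kcal/mol above the complex of the two partners, with 2.68 Å for C4-C2 (bond order 0.05), 2.39 Å for O5-C6 (0.08).

Where does the transition state for closing C4-C2 and O5-C6 lie? 42% of the stretch of the path in which the bonds change lies before the transition state. Is it early or late, going by C4-C2 and O5-C6? At the transition state the two forming bonds stand, on average, at 33% of their change in bond order; under 40% counts as early and over 60% as late, so it is early; the per cent of the stretch measures something else, the place on the way. How high is the barrier to forming C4-C2 and O5-C6? The calculation gives a barrier of 19.0 kcal/mol at B3LYP-D3(BJ)/def2-SVP in the gas phase, in electronic energy, above the complex of the two partners. Beside it stands a barrier of 21.4 kcal/mol at ωB97M-V/def2-TZVP//B3LYP-D3(BJ)/def2-SVP in the gas phase, in electronic energy, above the complex of the two partners.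

What do C4-C2 and O5-C6 measure at the summit of the climb? The point at 42% of the stretch of the path in which the bonds change has an electronic energy at B3LYP-D3(BJ)/def2-SVP in the gas phase of 19.0 kcal/mol above the complex of the two partners, with 2.24 Å for C4-C2 (bond order 0.32), 2.00 Å for O5-C6 (0.38). From the point at 42% of that stretch the energy has 56.1 kcal/mol yet to fall to the minimum at the product end of the path. The step has a -37.1 kcal/mol reaction energy at B3LYP-D3(BJ)/def2-SVP in the gas phase, in electronic energy, between the minima at the two ends of the path.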